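`C=[C:7](C)[O:4][C:8](=O)[C:1](N)=[O:6]`

Question: for the transfer of C7 from O4 to O6 in `C=[C:7](C)[O:4][C:8](=O)[C:1](N)=[O:6]`, giving `C=[C:7](C)/[O+:6]=[C:1](/N)[C:8]([O-])=[O:4]`, how high is the barrier, how long are the two changing bonds at the saddle point, and where on the path does the saddle point lie?

The forecaster could see the two drawn structures, the list of bonds that change, and the method to be used. It could see no energy, no distance and no bond order. What the drawings show is this. C7 is an alkene carbon that bears a methyl group and a terminal methylene group. In the reactant it is bonded to O4, which links it to the carbonyl carbon C8. C8 is bonded to C1, and C1 bears an amino group and the carbonyl oxygen O6. In the step the bond C7-O6 forms and the bond C7-O4 breaks. The atoms C7, O4, C8, C1 and O6 make up a ring of five atoms at the saddle point. The product is drawn with a positive formal charge on O6 and a negative formal charge on a carboxylate oxygen at C8.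

From these drawings the forecaster reasoned that an alkene carbon could not be displaced cleanly from the back. It expected C7 to keep partial bonds to both oxygens at once, and it expected both of these distances to be stretched. The forecaster judged that separated charges would be costly without a surrounding medium, so the product should lie above the neutral reactant. The forecaster concluded that the saddle point should therefore look like the product. It expected the old bond to O4 to be the more stretched of the two. The forecaster argued that a costly product and a migrating carbon poorly suited to bridging should add up to a demanding climb.

Now the calculation, beginning with the geometry. For the new bond the calculation gives C7-O6 measuring 1.85 Å at the transition state. On this distance: the forecast of 1.85 Å for C7-O6 came out exactly right, which counts as a hit. For reference, the calculation gives C7-O6 measuring 1.43 Å at the product end of the path. For the old bond the calculation starts from C7-O4 measuring 1.40 Å at the reactant end of the path and arrives at C7-O4 measuring 1.95 Å at the transition state. On this distance: the forecast of 2.00 Å for C7-O4 came out 0.05 Å too long, which counts as a hit.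

The energy comes next, and it needs a convention: unless something else is named, an energy here is an electronic energy at ωB97M-V/def2-TZVP on geometries from B3LYP-D3(BJ)/def2-SVP in the gas phase, and a barrier is counted from the minimum at the reactant end of the path. The calculation gives a 45.3 kcal/mol barrier in electronic energy above the minimum at the reactant end of the path at ωB97M-V/def2-TZVP//B3LYP-D3(BJ)/def2-SVP in the gas phase. On the barrier: the blind forecast of 45.0 kcal/mol for the barrier in electronic energy above the minimum at the reactant end of the path at ωB97M-V/def2-TZVP//B3LYP-D3(BJ)/def2-SVP in the gas phase came out 0.3 kcal/mol too low, which counts as a hit. Across the whole step the calculation gives a reaction energy in electronic energy between the minima at the two ends of the path at ωB97M-V/def2-TZVP//B3LYP-D3(BJ)/def2-SVP in the gas phase that comes to 20.8 kcal/mol.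

The remaining question is where the saddle point lies between the two ends. A word on the quantities used for this: the bond orders are of Wiberg's kind, in the IAO basis and the charges are IAO charges, at B3LYP-D3(BJ)/def2-SVP. The calculation finds that the path runs in one stage. At the saddle point it gives a C7-O6 bond order of 0.44 at the transition state and a C7-O4 bond order of 0.40. In terms of progress, C7-O6 stands at 50% of its change in bond order, and C7-O4 stands at 59% of its change in bond order. The calculation also finds that on average the two forming and breaking bonds stand at 55% of their change in bond order. On the position of the saddle point: the blind forecast that the transition state would be late does not hold: this is a central transition state.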